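`C[C:9]1=[C:1](c2ccccc2)[C@:11]2(Cl)[C:8](=O)[O:7][C@H:2]1[CH:10]=[CH:3]2>>O=[C:8]=[O:7].C[c:9]1[cH:2][cH:10][cH:3][c:11](Cl)[c:1]1-c1ccccc1`

`C[C:9]1=[C:1](c2ccccc2)[C@@:11]2(F)[C:8](=O)[O:7][C@@H:2]1[CH:10]=[CH:3]2>>O=[C:8]=[O:7].C[c:9]1[cH:2][cH:10][cH:3][c:11](F)[c:1]1-c1ccccc1`

One class holds both reactions shown: taken from left to right as drawn, either one is a retro-Diels-Alder loss of carbon dioxide from the bicyclic adduct of a 2-pyrone and an alkyne.

The chloro member and the fluoro member share one skeleton on the left-hand side: a bicycle with bridgeheads C11 and C2, spanned by three two-atom bridges. These are the alkene C1-C9, with the phenyl group on C1 and the methyl group on C9; the alkene C3-C10; and the ester bridge of the carbonyl carbon C8 and the ring oxygen O7. On the right-hand side of each stand two molecules: carbon dioxide, built from C8, O7 and the carbonyl oxygen, and a benzene ring of C1, C9, C2, C10, C3 and C11. Two bonds are gone, C11-C8 and C2-O7, and no bond joins two atoms that were unbonded on the left-hand side. O7-C8 rises to a double bond. The ring bonds C11-C3, C11-C1, C10-C2 and C2-C9 gain double-bond character, and C3-C10 and C1-C9, drawn double on the left-hand side, become bonds of the benzene ring.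

One group is changed: the chloro member has a chlorine atom on C11, and the fluoro member has a fluorine atom there. On the left-hand side this group sits on the bridgehead C11, an atom that loses its bond to C8, and C2 is the opposite bridgehead. On the right-hand side it sits on the benzene ring, next to C1, and across that ring from C2; carbon dioxide does not carry it.

The four reaction energies are electronic energies, computed for the gas phase; the same structures, those optimised at B3LYP-D3(BJ)/def2-SVP, are used at both levels; reaction energies are ranked with their signs, the more negative being the lower, and not ranked at 1.0 kcal/mol or less apart; one definition serves both members: right-hand side less left-hand side, taken between the separate, relaxed molecules of the two sides.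

At B3LYP-D3(BJ)/def2-SVP the reaction energy of the chloro member is -48.5 kcal/mol and that of the fluoro member -47.2 kcal/mol; the chloro member's reaction energy is the lower of the two, by 1.3 kcal/mol.

At ωB97M-V/def2-TZVP, -45.2 kcal/mol is computed as the reaction energy of the chloro member, -44.1 kcal/mol as that of the fluoro member; the difference comes to 1.1 kcal/mol, and the lower value belongs to the chloro member.

The difference, the fluoro member's reaction energy less the chloro member's, is what a formal exchange would cost or give: the fluoro member's reaction forwards together with the chloro member's backwards.

From B3LYP-D3(BJ)/def2-SVP to ωB97M-V/def2-TZVP, +3.3 kcal/mol is the shift of the chloro member's reaction energy and +3.1 kcal/mol that of the fluoro member's; the difference was +1.3 kcal/mol and becomes +1.1 kcal/mol: a change of 0.2 kcal/mol.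

From 245 reactions of this class 326 pairs were formed and counted: one reaction energy shifts by 3.7 kcal/mol and a pair's difference by 0.3 kcal/mol (median sizes); in eight pairs out of ten the difference changes by 0.6 kcal/mol at most; 247 pairs can be ranked at B3LYP-D3(BJ)/def2-SVP, and at ωB97M-V/def2-TZVP the ranking is unchanged in 227, reversed in none and lost, as too close, in 20; this pair is part of that count.

For one more pair from the class, no correction is applied: the difference at B3LYP-D3(BJ)/def2-SVP is taken over at ωB97M-V/def2-TZVP, and eight times out of ten that misses by 0.6 kcal/mol or less; the ranking is kept in 227 of 247 ranked pairs; for a single reaction energy the median shift is 3.7 kcal/mol, two times the difference's 0.3 kcal/mol or more; what is measured is the change of level, not the error of either level.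

The rule, applied to this pair, misses by 0.2 kcal/mol, within the 0.6 kcal/mol allowed; the chloro member stays the lower member, at B3LYP-D3(BJ)/def2-SVP and at ωB97M-V/def2-TZVP.

How often such an estimate holds was counted on some computed cases of the class; for further cases it may hold less often.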